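The forecaster thought at once of a diene and an alkene held in one chain. The step as drawn is `C/[CH:8]=[CH:5]/CCC/[CH:7]=[C:2](\Cl)[CH:3]=[CH2:9]>>C[C@@H:8]1[CH2:9][CH:3]=[C:2](Cl)[C@@H:7]2CCC[C@H:5]21`. The step drawn here, read from left to right, is an intramolecular Diels-Alder reaction.

What do the structures contain? C7, C2, C3 and C9 make up the diene, and C2 carries the chlorine. C8 and C5 make up the alkene, and C8 carries a methyl group. Three methylene groups link C7 to C5. C9-C8 and C7-C5 are the new bonds. C3-C2 rises to a double bond. Each of C9-C3, C2-C7 and C8-C5 drops to a single bond. The product has a six-membered ring fused to a five-membered ring. The path in the calculation has a trans ring fusion at C7-C5.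

How high should the climb be? The forecaster judged that neither partner was strongly activated. It reasoned that the chlorine would only modestly lower the frontier orbital energies of the diene. The barrier should then be that of an unactivated pair, slightly reduced by the tether and the chlorine.

Which new bond should be ahead? The forecaster reasoned that the chain would hold C7 and C5 close, and it expected C7-C5 to be the more advanced bond. It judged C9-C8 to be remote and hampered by the methyl group, and it expected that bond to lag.

What should the transition state look like? The forecaster expected both bonds to remain well beyond their final lengths. It also expected the pi systems to be only partly disrupted, so it concluded that the transition state would be central.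

Now the calculation, starting with the climb. The level is ωB97M-V/def2-TZVP//B3LYP-D3(BJ)/def2-SVP in the gas phase, the energies are given in electronic energy and a barrier is counted from the reactant at its lowest located minimum, unless something else is named. This step has a barrier that comes to 30.1 kcal/mol in electronic energy above the reactant at its lowest located minimum at ωB97M-V/def2-TZVP//B3LYP-D3(BJ)/def2-SVP in the gas phase. The blind forecast of 27.0 kcal/mol for the barrier in electronic energy above the reactant at its lowest located minimum at ωB97M-V/def2-TZVP//B3LYP-D3(BJ)/def2-SVP in the gas phase was 3.1 kcal/mol too low.

What does the whole step come to? The full path ends with a reaction energy of -36.0 kcal/mol in electronic energy between the reactant and the product, each at its lowest located minimum at ωB97M-V/def2-TZVP//B3LYP-D3(BJ)/def2-SVP in the gas phase.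

Where do the two new bonds stand at the saddle point? The optimised structure has C9-C8 measuring 2.29 Å at the transition state. The forecast of 2.35 Å for C9-C8 was 0.06 Å too long, which counts as a hit. The same structure has C7-C5 measuring 2.20 Å. The forecast of 2.15 Å for C7-C5 was 0.05 Å too short, which counts as a hit. C7-C5 at the transition state, 2.20 Å, is shorter than C9-C8, 2.29 Å. The finished bonds give the scale, with C9-C8 measuring 1.54 Å at the product end of the path and C7-C5 measuring 1.53 Å.

What remains is the look of the saddle point. Charges are IAO charges and bond orders are Wiberg bond orders in the IAO basis, at B3LYP-D3(BJ)/def2-SVP. The forming bonds carry a C9-C8 bond order of 0.35 at the transition state and a C7-C5 bond order of 0.36. The diene carbons show a C3-C2 bond order of 1.34, a C9-C3 bond order of 1.53 and a C2-C7 bond order of 1.45. The alkene carbons show a C8-C5 bond order of 1.49. Along the path the bonds change in one stage, and along the path C7-C5 and C9-C8 change together. The saddle point has a synchronicity of 0.99 at the transition state. At the transition state, C7-C5 and C9-C8 are about equally far along. C9-C8 stands at 35% of its change in bond order at the transition state, and C7-C5 stands at 36% of its change in bond order. The two forming bonds have made 36% of their change in bond order on average. The blind forecast that the transition state would be central does not hold: the transition state is early.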